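You begin with a ring of reacting atoms, and to find it you need the reaction as drawn in front of you: `N#CC[N:1]=[N+:7]=[N-:8].COB(OC)[CH:3]=[CH2:9]>>COB(OC)[C@H:3]1[N:1](CC#N)[N:7]=[N:8][CH2:9]1`. As drawn, from left to right, this step is a 1,3-dipolar cycloaddition of an azide to an alkene. Which atoms make up the ring? At the saddle point the reacting atoms form a ring of five atoms: N1, N7, N8, C9 and C3. Three of them are the nitrogens of the azide `N#CCN=[N+]=[N-]`, and two are the carbons of the alkene `C=CB(OC)OC`.

What does the azide bring? Its chain of nitrogens runs N1, N7, N8, with N1-N7 and N7-N8 drawn as double bonds, a formal plus charge on N7 and a formal minus charge on N8. N1 carries the rest of the molecule: a methylene group, and on that methylene a cyano group. N8 is the end of the chain.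

And the alkene? C3 and C9 are joined by the double bond. C3 carries one hydrogen and a boron atom, and that boron carries two methoxy groups. C9 is the methylene end, with two hydrogens.

Which bonds change? Two bonds form, each joining one molecule to the other: N1-C3 is a new bond, and N8-C9 is a new bond. N1-N7 drops to a single bond, and C3-C9 drops to a single bond. N7-N8 is drawn as a double bond on both sides of the arrow.

What is new in the product? A ring, closed by N1-C3 and N8-C9, and drawn with no formal charges. N1 now bears N7, C3 and the methylene with its cyano group. C3 now bears hydrogen, boron, N1 and C9, and is drawn as a stereocentre. C9 is now a ring methylene joined to N8.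

Counted from the separated molecules; in this class two molecules meet at the saddle point; all at B3LYP-D3(BJ)/def2-SVP in the gas phase, the geometries and harmonic frequencies too. Added here is the change in zero-point energy, the energy that a molecule's vibrations keep even at absolute zero. 7.9 kcal/mol in electronic energy, 9.3 kcal/mol with zero-point energy: a correction of +1.4 kcal/mol. 470 reactions counted for the class: a median correction of +1.1 kcal/mol, four in five between +0.9 kcal/mol and +1.4 kcal/mol. Adding 1.1 kcal/mol to the electronic barrier of each of these reactions gave the one with zero-point energy to within 0.3 kcal/mol in at least four cases in five: the margin to keep. This reaction's own sum, 9.0 kcal/mol, misses the computed 9.3 kcal/mol by 0.3 kcal/mol: inside the margin. With the geometries unchanged, a better level, ωB97M-V/def2-TZVP, gives this step an electronic barrier of 15.6 kcal/mol.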